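Bonds to track in `c1ccc(C/[CH:3]=[CH:4]/[CH2:5][B:7]2OCCO2)cc1>>c1ccc(C[C@@H:3]([CH:4]=[CH2:5])[B:7]2OCCO2)cc1`: B7-C3 has to be made and B7-C5 has to be broken. As drawn, from left to right, this step is a 1,3-borotropic shift of an allylboron compound.

The reactant is an open chain built on three carbons, C3, C4 and C5, with a boron at one end and a benzyl group at the other. C5 is a methylene carbon and carries B7. C4 is an alkene carbon with one hydrogen. C3 is the other alkene carbon, with one hydrogen and the benzyl group, and the C4-C3 double bond is drawn trans. The benzyl group is a methylene joined to a phenyl ring, and that ring is the same on both sides of the arrow. The boron end is a cyclic boronic ester. Its ring has five members: one boron, two oxygens and two methylene carbons. B7 is that boron, so in the reactant it has three neighbours: two oxygens and C5. Both oxygens stay on B7 in the product, and the bridge between them is unchanged.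

Now the changes, atom by atom. B7-C5 breaks, and B7-C3 forms. C4-C3 drops to a single bond, and C5-C4 rises to a double bond. No hydrogen changes its place, and reactant and product are isomers.

New in the product are a terminal vinyl group, made of C4 and C5, and the carbon-boron bond at C3. C3 now bears four different groups: hydrogen, benzyl, vinyl and the boronic ester. It is a stereocentre, drawn with one configuration, and the reactant has none.

Counted from the reactant at its lowest located minimum: electronic energies, gas phase, geometries from B3LYP-D3(BJ)/def2-SVP throughout. 37.1 kcal/mol at M06-2X/def2-TZVP, 38.9 kcal/mol at ωB97M-V/def2-TZVP: this step's barrier moves by +1.8 kcal/mol between the two. Eight of ten of the 47 steps of its class computed alike show a move between +1.2 kcal/mol and +1.7 kcal/mol, with a median of +1.5 kcal/mol: this step lies over the upper end of that span. In eight of ten or more of these steps the class's median, added to the barrier at M06-2X/def2-TZVP, gave the barrier at ωB97M-V/def2-TZVP to within 0.3 kcal/mol: on a next step of the class computed alike allow for that much. This step's own sum, 38.6 kcal/mol, misses its barrier at ωB97M-V/def2-TZVP by 0.3 kcal/mol: within the allowance.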